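The bonds to break in `CC(C)(C)[C:5]1=[C:10](c2ccncc2)[C:1](=[O:9])[C:4](=[O:8])[O:2]1>>CC(C)(C)[C:5]([C:10](c1ccncc1)=[C:1]=[O:9])=[O:2].[C-:4]#[O+:8]` are O2-C4 and C4-C1; no bond forms between atoms that were unbonded, and everything else is a change of order. Start from the reactant. It is a five-membered ring. Going round it: O2, C4, C1, C10, C5, and back to O2. C4 and C1 each carry a carbonyl oxygen, O8 on C4 and O9 on C1, so the ring holds two adjacent carbonyl groups. C5 bears the tert-butyl group, C10 bears a six-membered ring with one nitrogen, attached through the carbon opposite that nitrogen, and C5 and C10 share the ring's one carbon-carbon double bond.

Both breaking bonds sit at C4. Once they are gone, C4 has O8 as its sole partner, and that pair leaves as carbon monoxide, drawn with a formal minus on C4 and a formal plus on O8. C4-O8 is drawn double in the reactant and triple in the product.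

Now the rest of the ring, which is an open chain in the product. O2 is left on C5 alone, and O2-C5 rises to a double bond, making C5 a ketone carbon next to the tert-butyl group. C10-C5 drops to a single bond. C1-C10 rises to a double bond. C1 now stands between C10 and O9 with two double bonds, a ketene. C1-O9 is drawn double on both sides. The nitrogen ring and the tert-butyl group are drawn unchanged, on C10 and C5. So one ring goes, two molecules come out of one, and the question for the calculation is how high the barrier to this ring opening is.

Energies are electronic, at B3LYP-D3(BJ)/def2-SVP; the barrier is counted from the minimum at the reactant end of the path; each number in a solvent rests on single points at the gas-phase geometries and is set against the gas phase; 0.5 kcal/mol or less counts as about the same. The calculation gives this ring opening a barrier of 34.0 kcal/mol in the gas phase. Acetonitrile raises the barrier by 3.8 kcal/mol in the conductor-like model and raises it by 5.2 kcal/mol in SMD. Toluene raises the barrier by 2.1 kcal/mol in the conductor-like model and raises it by 3.1 kcal/mol in SMD. Of the two solvents in the conductor-like model, acetonitrile gives the higher barrier, by 1.7 kcal/mol. By charge is meant the IAO charge. The labelled atoms are the ring atoms O2, C4, C1, C10 and C5 and the carbonyl oxygens O8 and O9 as drawn, where O2-C4 and C4-C1 break and O2-C5, C4-O8, C1-C10 and C10-C5 change in order, while C1-O9 changes only in its computed order. Signs aside, the labelled atoms bear about as much charge at the transition state as at the reactant end of the path. Of every 100 steps computed alike whose labelled atoms bear about as much charge, signs aside, at the transition state, acetonitrile in the conductor-like model lowers the barrier in 46, leaves it about the same in 36 and raises it in 18: this step is one of the 18 with the higher barrier; in SMD acetonitrile raises this step's barrier.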